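`CO[C:8](=O)[C@@:5]1(C)[CH:6]=[CH:1][C:3](c2cc(F)cc(F)c2)=[CH:4]1>>CO[C:8](=O)[C@@H:6]1[C:5](C)=[CH:4][C:3](c2cc(F)cc(F)c2)=[CH:1]1`

`CO[C:8](=O)[C@@:5]1(C)[CH:6]=[CH:1][C:3](c2ccc(F)cc2)=[CH:4]1>>CO[C:8](=O)[C@@H:6]1[C:5](C)=[CH:4][C:3](c2ccc(F)cc2)=[CH:1]1`

One class holds both reactions shown: taken from left to right as drawn, either one is a [1,5]-sigmatropic shift of an acyl group around a cyclopentadiene ring.

Common to both, on each side: a five-membered carbon ring bearing a methyl group, a methyl ester group and an aryl group. The labels run the same way through the 3,5-difluorophenyl member and the 4-fluorophenyl member, so one description does for the two. Left-hand side of each: C5 is the saturated ring carbon, and it carries the methyl group and the ester carbon C8, while C6 is a ring carbon with one hydrogen. Right-hand side of each: C6 is the saturated ring carbon, carrying that hydrogen and C8, and C5 is a ring carbon of a double bond with the methyl group on it.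

Bond changes, left to right, identical in both members: C8-C6 is a new bond, and C8-C5 is lost. C5-C4 rises to a double bond, and so does C1-C3. C6-C1 drops to a single bond, and so does C3-C4.

The one changed group is the aryl group: the 3,5-difluorophenyl member has a 3,5-difluorophenyl group there, the 4-fluorophenyl member a 4-fluorophenyl group. On both sides it sits on C3, an end of C1-C3 and of C3-C4, so it is on an atom whose bonds change. C3 is bonded to neither C5 nor C6: C4 stands between C3 and C5, and C1 between C3 and C6.

Reaction energies are ranked with their signs, the more negative being the lower, and not ranked at 1.0 kcal/mol or less apart; either member's reaction energy is a difference between the reactant and the product, each at its lowest located minimum: right-hand side less left-hand side; the structures of reactants and products were optimised once, at B3LYP-D3(BJ)/def2-SVP, and their harmonic frequencies come from that level too; what is compared throughout is the reaction energy at B3LYP-D3(BJ)/def2-SVP in the gas phase; in the free energies the temperature is 298.15 K and each molecule is an ideal gas at 1 atm.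

In electronic energy the 3,5-difluorophenyl member shows a reaction energy of -4.4 kcal/mol, the 4-fluorophenyl member one of -4.3 kcal/mol; neither is named as the lower, since 0.1 kcal/mol is too close to call.

Taken in free energy, the reaction energy is -3.3 kcal/mol in the 3,5-difluorophenyl member's case and -4.5 kcal/mol in the 4-fluorophenyl member's: a difference of 1.2 kcal/mol, and the 4-fluorophenyl member lies lower.

On paper, the 4-fluorophenyl member's reaction forwards and the 3,5-difluorophenyl member's backwards add up to an exchange, whose energy is the 4-fluorophenyl member's reaction energy less the 3,5-difluorophenyl member's.

As the kind of energy changes, the 3,5-difluorophenyl member's reaction energy shifts by +1.1 kcal/mol, the 4-fluorophenyl member's by -0.2 kcal/mol: the difference goes from +0.1 kcal/mol to -1.2 kcal/mol, a change of 1.3 kcal/mol.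

From 121 reactions of this class 126 pairs were formed and counted: by size, reaction energies shift by 0.8 kcal/mol in the median and differences change by 0.4 kcal/mol; eight in ten differences change by no more than 1.1 kcal/mol; ranking is possible in electronic energy for 60 pairs: in free energy the ranking comes out the same in 49, opposite in none, too close to call in 11; this pair was itself counted.

For one more pair from the class, no correction is applied: the difference in electronic energy is taken over in free energy, and eight times out of ten that misses by 1.1 kcal/mol or less; of the 60 ranked pairs the ranking survives in 49; one reaction energy alone shifts by 0.8 kcal/mol in the median, at least double the 0.4 kcal/mol of a difference; the accuracy of the harmonic treatment is not what these counts test.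

Held against that rule, this pair's difference changes by 1.3 kcal/mol, outside the rule's 1.1 kcal/mol; the call is too close in electronic energy; in free energy the lower reaction energy belongs to the 4-fluorophenyl member.

How often such an estimate holds was counted on some computed cases of the class; for further cases it may hold less often.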